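Which groups sit on the reacting atoms? The reaction as drawn is `CC(C(N)=O)[CH:3]([OH:1])[C:4](N)=O>>[H]/[O+:1]=[C-:3]\C(C)C(N)=O.N[CH:4]=O`. In the reactant, C3 is a saturated carbon bearing the hydroxyl oxygen O1, the hydrogen H3 and C4, and its fourth bond joins it to a neighbouring carbon that carries a methyl group and an amide group of its own. C4 is the carbonyl carbon of a second amide group, bonded to a carbonyl oxygen and an amino nitrogen. O1 bears one hydrogen that has no label.

What kind of step is this? The steps of one class all share one pattern of changing bonds between the same elements; in this step a carbon-hydrogen bond forms, a carbon-carbon bond breaks, a carbon-hydrogen bond breaks and a carbon-oxygen single bond becomes a double bond; the members are steps that start from one molecule, taken from two public data sets and computed anew. Of a structure only the changing bonds, and which of them have an atom in common, decide on membership; 10 non-hydrogen atoms is the largest member's size.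

What happens between the named atoms? One molecule gives two. C3-C4 breaks, and this parts the carbon chain between the hydroxyl-bearing carbon and the amide carbonyl carbon. C3-H3 breaks as well, and C4-H3 is the new bond, with H3 now on the carbon that has lost C3. C3-O1 rises to a double bond.

What does each reacting atom bear in the products? C4 is the carbon of formamide, `NC=O`, with the former H3, the amino nitrogen and the carbonyl oxygen around it. In the other product, `[H]/[O+:1]=[C-:3]\C(C)C(N)=O`, C3 has two neighbours, O1 and the carbon bearing the methyl group, and it carries a formal negative charge. O1 carries a formal positive charge.

What ring do the reacting atoms form at the saddle point? C3, C4 and H3 make up a ring of three atoms there, and O1 lies outside it.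

The two barriers are taken from the minimum at the reactant end of the path; one level serves throughout, B3LYP-D3(BJ)/def2-SVP, for geometries and harmonic frequencies too; free energies are for an ideal gas at 1 atm, 298.15 K; in this class one molecule passes through the saddle point. To the electronic barrier are added the changes in zero-point energy and thermal enthalpy and the entropy term, which is minus the temperature times the change in entropy. This step has an electronic barrier of 83.9 kcal/mol; in free energy it stands at 78.6 kcal/mol: a correction of -5.3 kcal/mol. One molecule keeps its translation and nearly all its rotation: the entropy term alone comes to -0.7 kcal/mol. -4.2 kcal/mol is the median correction over 199 of the class's steps, and -6.1 kcal/mol to -3.2 kcal/mol holds four in five of them; the step told here lies inside that range. A margin of 1.9 kcal/mol around the electronic barrier less 4.2 kcal/mol took in at least four in five of these steps: keep it for a further step. What the median correction gives here, 79.7 kcal/mol, misses the computed 78.6 kcal/mol by 1.1 kcal/mol: inside the margin.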